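`C/[N+:9]([O-:7])=[N:4]/C(F)(F)F.CC(=O)[C:3]#[CH:1]`

I start with the ring. Five atoms make it up: O7, N9 and N4 come from `C/[N+]([O-])=N/C(F)(F)F`, while C3 and C1 come from `C#CC(C)=O`. Now I read the partners with labels. In `C/[N+:9]([O-:7])=[N:4]/C(F)(F)F`, N9 carries a methyl group and the formal positive charge. It also holds O7, which carries the formal negative charge. N9 is doubly bonded to N4, and N4 carries the trifluoromethyl group. In `CC(=O)[C:3]#[CH:1]`, C1 is the terminal carbon with its hydrogen, and C3 carries the acetyl group. C1 and C3 share a triple bond.

Next I compare this with the product, `CC(=O)[C:3]1=[CH:1][O:7][N:9](C)[N:4]1C(F)(F)F`. Two bonds form, and I write them down: N4-C3 forms, and O7-C1 forms. N4-N9 drops to a single bond. C3-C1 is drawn as a double bond in the ring. The two new bonds are what I will watch along the path.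

That leaves my questions. How high is the pass? Where on the path does the transition state lie? Do the two new bonds change together, or one after the other? Does the path run in one stage or in more?

I need my terms fixed before any number enters. Barriers are counted from the complex of the two partners; unless something else is named they are given in electronic energy, in the gas phase, at B3LYP-D3(BJ)/def2-SVP. Also, bond orders are Wiberg bond orders in the IAO basis.

I begin at the reactant end of the stretch, with the two gaps between the partners: N4 to C3, and O7 to C1. 2% into the stretch of the path in which the bonds change, the electronic energy at B3LYP-D3(BJ)/def2-SVP in the gas phase stands at 13.3 kcal/mol above the complex of the two partners; N4-C3 is 2.61 Å long (bond order 0.05), O7-C1 is 2.39 Å long (0.08).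

Now I go to the top of the pass. Where does it stand? The transition state comes at 42% of the stretch of the path in which the bonds change. I place it by the bonds as well: judged by how far the bond changes have come, the transition state is early. How high is it? The calculation gives a barrier of 25.5 kcal/mol in electronic energy above the complex of the two partners at B3LYP-D3(BJ)/def2-SVP in the gas phase. Beside it I set a barrier of 28.7 kcal/mol in electronic energy above the complex of the two partners at ωB97M-V/def2-TZVP//B3LYP-D3(BJ)/def2-SVP in the gas phase.

I settle the timing next, one new bond and then the other. N4-C3 reaches half of its change at 55% of the stretch of the path in which the bonds change, and O7-C1 reaches half of its change at 50% of that stretch. I also want the overall form of the path. In the calculation, the path has a single stage.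

One look remains. I move on toward the product end and return to the same two new bonds. 75% into the stretch of the path in which the bonds change, the electronic energy at B3LYP-D3(BJ)/def2-SVP in the gas phase stands at 1.7 kcal/mol above the complex of the two partners; N4-C3 is 1.84 Å long (bond order 0.73), O7-C1 is 1.49 Å long (0.94).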